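The methoxymethyl member is `COC[C:3]#[N+:1][S-:8].CC(C)(C)[C:2]#[CH:5]>>COC[c:3]1[n:1][s:8][cH:5][c:2]1C(C)(C)C`, and the methyl member is `C[C:3]#[N+:1][S-:8].CC(C)(C)[C:2]#[CH:5]>>CC(C)(C)[c:2]1[c:3](C)[n:1][s:8][cH:5]1`. The two reactions shown share their class: either one, taken from left to right as drawn, is a 1,3-dipolar cycloaddition of a nitrile sulfide to an alkyne.

Both members take the same alkyne, `[CH:5]#[C:2]C(C)(C)C`, whose C2 carries a tert-butyl group and whose C5 carries hydrogen. In both, the partner on the left-hand side is a nitrile sulfide with the chain C3, N1, S8: C3 is triply bonded to N1, N1 bears a formal positive charge, and S8 bears a formal negative charge. The right-hand side of each reaction is a single molecule with a five-membered ring. The ring runs C3, N1, S8, C5, C2. The new bonds are the same in both members: C3-C2 forms, and S8-C5 forms. The triple bonds between C3 and N1 and between C2 and C5 are gone; each of these atom pairs is joined by a double bond in the product as drawn, and the formal charges on N1 and S8 are gone as well. The one group that is changed stands on C3: the methoxymethyl member has a methoxymethyl group there, the methyl member a methyl group. On both sides of each reaction this group is bonded directly to C3, itself an atom whose bonds change.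

Neither the kind of energy nor the medium changes: each number is an electronic reaction energy in the gas phase; the same structures, those optimised at B3LYP-D3(BJ)/def2-SVP, are used at both levels; for both members the reaction energy is taken between the separate, relaxed molecules of the two sides, right-hand side less left-hand side; reaction energies are ranked with their signs, the more negative being the lower, and not ranked at 1.0 kcal/mol or less apart. At B3LYP/def2-SVP the methoxymethyl member shows a reaction energy of -70.6 kcal/mol, the methyl member one of -67.5 kcal/mol; the difference comes to 3.1 kcal/mol, and the lower value belongs to the methoxymethyl member. At B3LYP-D3(BJ)/def2-SVP, -81.1 kcal/mol is computed as the reaction energy of the methoxymethyl member, -76.7 kcal/mol as that of the methyl member; the difference comes to 4.4 kcal/mol, and the lower value belongs to the methoxymethyl member. The difference, the methyl member's reaction energy less the methoxymethyl member's, is what a formal exchange would cost or give: the methyl member's reaction forwards together with the methoxymethyl member's backwards. The shifts from B3LYP/def2-SVP to B3LYP-D3(BJ)/def2-SVP are -10.5 kcal/mol (the methoxymethyl member) and -9.2 kcal/mol (the methyl member); with its sign, the difference is +3.1 kcal/mol before and +4.4 kcal/mol after the change, 1.3 kcal/mol apart. From 281 reactions of this class 363 pairs were formed and counted: 0.3 kcal/mol is the median size of a difference's change, 8.2 kcal/mol that of a reaction energy's shift; in eight pairs out of ten the change is 0.9 kcal/mol or less; a lower member is named at B3LYP/def2-SVP in 216 pairs; at B3LYP-D3(BJ)/def2-SVP that member stays lower in 176, gives way in none, and the call is too close in 40; this pair was itself counted. If a further pair from the class is to be judged, the difference at B3LYP/def2-SVP serves as the estimate at B3LYP-D3(BJ)/def2-SVP, to within 0.9 kcal/mol eight times out of ten; the lower member stays the lower in 176 of 216 pairs that can be ranked; the 0.3 kcal/mol of a difference compares with 8.2 kcal/mol for a reaction energy on its own: at least double; the accuracy of either level is not what these counts test. Held against that rule, this pair's difference changes by 1.3 kcal/mol, outside the rule's 0.9 kcal/mol; and the methoxymethyl member keeps the lower reaction energy from B3LYP/def2-SVP to B3LYP-D3(BJ)/def2-SVP.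

How often such an estimate holds was counted on some computed cases of the class; for further cases it may hold less often.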